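Start with the groups at the reacting atoms, straight off the drawing: `C[Si](C)(C)C/[C:8](=[CH:4]/[N-:5][N+:2]#[C:9]C)[CH3:10]>>C[Si](C)(C)C[C:8](/[CH:4]=[N:5]\[N:2]=[CH:9]\C)=[CH2:10]`. The reactant is the nitrile imine. C10 is a methyl carbon on C8, and it carries H10. C8 also bears a trimethylsilylmethyl group and is double-bonded to C4, which bears one hydrogen and N5. C9, the other reacting carbon, bears a methyl group and is triple-bonded to N2. N2 carries the formal plus charge and N5 the formal minus charge.

As drawn, from left to right, this step is a [1,6] shift of hydrogen from a methyl group, cis to the dipole on the far carbon of the vinyl group, to the nitrile carbon of an N-vinyl nitrile imine, giving an azine. This shift is one of two rival steps of this nitrile imine, and this calculation does not show it to beat the other, ring closure to a 4H-pyrazole.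

H10 passes from C10 to C9: H10-C9 is the new bond, and H10-C10 is gone. C10 ends up as a methylene end with two hydrogens, and C10-C8 rises to a double bond. C8-C4 drops to a single bond, and C4-N5 rises to a double bond. N2-C9 is triple as drawn on the reactant side and double on the product side. In the azine, both formal charges are gone: N5 and N2 are uncharged as drawn. C9 there carries the former H10, its methyl group and the double bond to N2. C8 carries the methylene end, the trimethylsilylmethyl group and C4.

Reaction energies are differences between the reactant and the product, each at its lowest located minimum; one set of geometries, optimised at B3LYP-D3(BJ)/def2-SVP, serves both levels; electronic energies in the gas phase are used throughout. From B3LYP-D3(BJ)/def2-SVP to ωB97M-V/def2-TZVP this step's reaction energy goes from -19.9 kcal/mol to -25.8 kcal/mol, a shift of -5.9 kcal/mol. In this class, with 99 steps counted, the same change of level shifts the reaction energy by -7.2 kcal/mol in the median, by -8.6 kcal/mol to -5.9 kcal/mol in eight of ten; this step is not among those counted; it lies at the upper end of that span. For a further step of this class, the class's rule gives that step's reaction energy at ωB97M-V/def2-TZVP as the one at B3LYP-D3(BJ)/def2-SVP less 7.2 kcal/mol, with a margin of 1.4 kcal/mol (how far that span reaches from its median); the margin tells how well the one level can stand in for the other in this class, not how accurate either is. For this step the rule yields -19.9 kcal/mol less 7.2 kcal/mol, that is -27.1 kcal/mol; the calculation at ωB97M-V/def2-TZVP has -25.8 kcal/mol; the difference, 1.3 kcal/mol, is inside the margin; taken over unchanged, the value at B3LYP-D3(BJ)/def2-SVP would lie 5.9 kcal/mol from the one at ωB97M-V/def2-TZVP.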